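The frontier orbital energies are the place to begin this case, and they belong to the two molecules of the step `COC[S-:7].CC(C)(C)[S:3][S:9]C>>COC[S:7][S:3]C(C)(C)C.C[S-:9]`, in which partner A is `COC[S-:7]`, which bears S7, and partner B is `C[S:9][S:3]C(C)(C)C`, which bears S3 and S9. The setting, unless another is named: electronic energy with zero-point energy, ωB97M-V/def2-TZVP//B3LYP-D3(BJ)/ma-def2-SVP (with p functions on hydrogen), a conductor-like polarizable continuum model of water, with a barrier measured from the separated molecules; the geometries were optimised in that medium too. Partner A has the HOMO of partner A at -5.1 eV at B3LYP-D3(BJ)/ma-def2-SVP (with p functions on hydrogen), and partner B has the LUMO of partner B at -0.9 eV at B3LYP-D3(BJ)/ma-def2-SVP (with p functions on hydrogen). Across the pair, the gap from the HOMO of partner B to the LUMO of partner A at B3LYP-D3(BJ)/ma-def2-SVP (with p functions on hydrogen), 7.1 eV, is larger than the gap from the HOMO of partner A to the LUMO of partner B at B3LYP-D3(BJ)/ma-def2-SVP (with p functions on hydrogen), 4.2 eV. As drawn, from left to right, this step is a thiol-disulfide exchange, in which a thiolate attacks one sulfur of a disulfide and the other sulfur leaves as a thiolate. This calculation treats one thiolate anion and one disulfide in a continuum model of the solvent, with no explicit solvent molecule and with no thiol or added base.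

The drawn structures fix the bond changes. S7 carries the formal negative charge of partner A and is joined to a methylene group that bears a methoxy group. In partner B, S3 carries a tert-butyl group and S9 carries a methyl group. The bond S7-S3 forms and the bond S3-S9 breaks, so S3 is the atom that exchanges one sulfur neighbour for another. Three questions are open. How long are these two bonds at the saddle point, how much charge moves between the partners, and how high is the climb?

The saddle point, with a single imaginary frequency of 154i cm-1, has lengths of 2.47 Å for S7-S3 and 2.58 Å for S3-S9 at the transition state. For reference, the two ends of the path have an S3-S9 distance of 2.08 Å at the reactant end of the path and an S7-S3 distance of 2.09 Å at the product end of the path. The charges are IAO charges and the bond orders are of Wiberg's kind, in the IAO basis, at B3LYP-D3(BJ)/ma-def2-SVP (with p functions on hydrogen). The saddle point has S7-S3 with a bond order of 0.54 at the transition state and S3-S9 with a bond order of 0.45. On average the two forming and breaking bonds stand at 54% of their change in bond order, and this is a central transition state.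

Which partner gives up electrons on the way there? The attacking sulfur has -0.88 e on S7 at the reactant end of the path and -0.37 e on S7 at the transition state. The leaving sulfur has -0.01 e on S9 at the reactant end of the path and -0.47 e on S9 at the transition state. For the whole molecules, partner A has given up 0.58 e of charge at the transition state, and partner B has taken up 0.58 e of charge at the transition state.

What does it cost to bend each partner into its shape at the saddle point, and what comes back from their contact? In the calculation, the 0.2 kcal/mol of electronic energy to distort partner A, the 25.0 kcal/mol of electronic energy to distort partner B and the electronic interaction energy of -15.6 kcal/mol between them add up to the barrier of 9.6 kcal/mol in electronic energy above the separated molecules at B3LYP-D3(BJ)/ma-def2-SVP (with p functions on hydrogen) in a conductor-like polarizable continuum model of water.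

How high is the climb in the setting named above? The computed answer is an 18.9 kcal/mol barrier in electronic energy with zero-point energy above the separated molecules at ωB97M-V/def2-TZVP//B3LYP-D3(BJ)/ma-def2-SVP (with p functions on hydrogen) in a conductor-like polarizable continuum model of water. Where does the step end? Its two sides are separated by a reaction energy of 2.8 kcal/mol in electronic energy with zero-point energy between the separate, relaxed molecules of the two sides at ωB97M-V/def2-TZVP//B3LYP-D3(BJ)/ma-def2-SVP (with p functions on hydrogen) in a conductor-like polarizable continuum model of water.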